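`COC(=O)[N-:8][N+:7](C)=[CH2:4].CO[C:1](C)=[CH2:9]`

Which bonds have to be made and broken at C4, C1, N8 and C9 can be read from the labels: `COC(=O)[N-:8][N+:7](C)=[CH2:4].CO[C:1](C)=[CH2:9]>>COC(=O)[N:8]1[N:7](C)[CH2:4][C@:1](C)(OC)[CH2:9]1`. As drawn, from left to right, this step is a 1,3-dipolar cycloaddition of an azomethine imine to an alkene.

On the left stand two separate molecules. One of them has three atoms in a row, N8, N7 and C4, with a formal negative charge on N8, a formal positive charge on N7, and a double bond from N7 to the methylene carbon C4. A methoxycarbonyl group sits on N8 and a methyl group sits on N7. The other molecule has a double bond from C1 to the methylene carbon C9, and C1 carries a methoxy group and a methyl group. On the right stands one neutral molecule, a pyrazolidine ring of five atoms with no formal charges. Two bonds form. C4-C1 forms between the methylene end of the dipole and the alkene carbon that bears the methoxy group. N8-C9 forms between the negatively charged nitrogen and the methylene end of the alkene, and this bond closes the ring. No sigma bond breaks as drawn. C4-N7 drops to a single bond, and C1-C9 drops to a single bond. C1 now holds four different groups, and the product is drawn with a defined configuration at that carbon.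

Both reaction energies are taken between the separate, relaxed molecules of the two sides, the reactant side's energy being taken off the product side's; the geometries, the harmonic frequencies and the energies all come from one level, B3LYP-D3(BJ)/def2-SVP in the gas phase; the class is one in which two molecules become one. The electronic reaction energy of this step, -42.5 kcal/mol, becomes -38.5 kcal/mol with zero-point energy: the correction amounts to +4.0 kcal/mol. Zero-point energy is what vibrations hold even at absolute zero; one molecule made from two has more vibrations than the two had together. Class aside, over 22,029 computed steps in which two molecules become one, none larger than 28 non-hydrogen atoms, the correction has a median of +4.5 kcal/mol, and four in five lie between +3.4 kcal/mol and +5.6 kcal/mol; a step of an unknown class can go by this: add 4.5 kcal/mol to its electronic reaction energy, give or take 1.1 kcal/mol. That count is mostly of cycloadditions, though, and a whole class of any kind can lie outside its margin. +4.7 kcal/mol is the median correction of 238 counted steps of this one class; four in five of them lie from +4.3 kcal/mol to +5.1 kcal/mol; this step's own correction lies under that range. To estimate the reaction energy with zero-point energy of a further step of this class, add 4.7 kcal/mol to its electronic reaction energy and allow 0.4 kcal/mol, that range's farthest reach from its median; the margins told here describe the correction's spread, not the reaction energy's accuracy. This step by the coarser rule: -38.0 kcal/mol, against -38.5 kcal/mol from the calculation, a gap of 0.5 kcal/mol, inside that rule's margin of 1.1 kcal/mol. The class's rule on this step: -42.5 kcal/mol plus 4.7 kcal/mol gives -37.8 kcal/mol, 0.7 kcal/mol from the computed -38.5 kcal/mol, outside the class's margin of 0.4 kcal/mol; of the two the rule by the count of molecules lands nearer.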